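The ring in which the bonds change, five reacting atoms at the saddle point, belongs to the reaction `C[C:4](C)=[N+:1]=[N-:7].C[C:5](C)=[N:6]C(F)(F)F>>C[C:4]1(C)[N:1]=[N:7][N:6](C(F)(F)F)[C:5]1(C)C`. Its atoms are C4, N1, N7, N6 and C5. The step drawn here, read from left to right, is a 1,3-dipolar cycloaddition of a diazo compound to an imine.

In the first molecule, C4 carries two methyl groups and is doubly bonded to N1, which bears the positive formal charge and is doubly bonded in turn to the terminal N7, with the negative one. In the second molecule, C5 also carries two methyl groups and is doubly bonded to N6, which bears the trifluoromethyl group. Reading the drawing from left to right, two bonds form: C4-C5 and N7-N6. C4-N1 drops to a single bond, and C5-N6 drops to a single bond. In the product C4 and C5 are joined directly, each with its two methyl groups.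

The saddle point and the minima on both sides were optimised at B3LYP-D3(BJ)/def2-SVP in the gas phase, and every other level named here is a single point on those geometries. How high is the barrier at the level of the geometries themselves? What do the two other levels give for it, and what reaction energy goes with each level?

For the energies that come next, unless the sentence names something else, read every energy as electronic energy at B3LYP-D3(BJ)/def2-SVP in the gas phase and every barrier as measured from the separated molecules. On the optimised structures the calculation arrives at a 10.2 kcal/mol barrier above the separated molecules, in electronic energy at B3LYP-D3(BJ)/def2-SVP in the gas phase. A single point with the basis set kept gives a 9.8 kcal/mol barrier above the separated molecules, in electronic energy at PBE0-D3(BJ)/def2-SVP//B3LYP-D3(BJ)/def2-SVP in the gas phase. A single point with functional and basis set both replaced gives a 12.2 kcal/mol barrier above the separated molecules, in electronic energy at ωB97X-D/6-311+G(d,p)//B3LYP-D3(BJ)/def2-SVP in the gas phase.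

Now the reaction energies. The optimised minima yield a -22.2 kcal/mol reaction energy between the separate, relaxed molecules of the two sides, in electronic energy at B3LYP-D3(BJ)/def2-SVP in the gas phase. The single point with the basis set kept comes to a -30.2 kcal/mol reaction energy between the separate, relaxed molecules of the two sides, in electronic energy at PBE0-D3(BJ)/def2-SVP//B3LYP-D3(BJ)/def2-SVP in the gas phase. The single point with both replaced comes to a -26.1 kcal/mol reaction energy between the separate, relaxed molecules of the two sides, in electronic energy at ωB97X-D/6-311+G(d,p)//B3LYP-D3(BJ)/def2-SVP in the gas phase.

What separates each barrier from the one at the level of the geometries? For the first single point, going from B3LYP-D3(BJ)/def2-SVP to PBE0-D3(BJ)/def2-SVP//B3LYP-D3(BJ)/def2-SVP, in electronic energy in the gas phase, moves the barrier, counted from the separated molecules, by 0.4 kcal/mol: the two values count as about the same. For the second single point, going from B3LYP-D3(BJ)/def2-SVP to ωB97X-D/6-311+G(d,p)//B3LYP-D3(BJ)/def2-SVP, in electronic energy in the gas phase, raises the barrier, counted from the separated molecules, by 2.0 kcal/mol.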